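Question: how does the five-membered ring of `C[C:9]1=[O+:3][N:8]=[C:6]([O-])[C@@H:1]1C` open to `C/[C:9]([O:3][N:8]=[C:6]=O)=[CH:1]\C`, and what does the opening cost?

One bond breaks as drawn: C1-C6 breaks. Nothing new forms. C1 is the ring carbon that bears a hydrogen and a methyl group; C6 is the ring carbon that bears the formally negative oxygen and is double-bonded to N8. The ring runs C1, C6, N8, O3, C9 and closes at C1, with O3 formally positive and C9 carrying the other methyl group. In the product the chain from C9 through O3 and N8 to C6 survives, and C6 ends as the central carbon of a cumulated unit. C9-C1 rises to a double bond, as does the bond from C6 to its oxygen, and C9-O3 drops to a single bond. All five ring atoms take part, so the reacting atoms at the transition state form a ring of five.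

How far apart are C1 and C6 at the saddle point? The calculation starts from a C1-C6 distance of 1.56 Å at the reactant end of the path and arrives at a C1-C6 distance of 2.04 Å at the transition state.

How much of the bonding is left there, and have the neighbouring bonds responded? For this, bond orders are Wiberg bond orders in the IAO basis and charges are IAO charges, at B3LYP-D3(BJ)/def2-SVP. The calculation gives C1-C6 with a bond order of 0.38 at the transition state, and C1-C6 has made 58% of its change in bond order. Around the ring it finds C9-C1 with a bond order of 1.43 and C9-O3 with a bond order of 1.21. The bond next to the departing carbon appears as N8-C6 with a bond order of 1.58.

Does charge separate across the opening bond? On one side the calculation gives a charge of -0.20 e on C1 at the reactant end of the path and a charge of -0.25 e on C1 at the transition state. On the other side it gives a charge of 0.38 e on C6 at the reactant end of the path and a charge of 0.41 e on C6 at the transition state.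

Is there a stop on the way, and where does the top lie? According to the calculation, the path runs in one stage, and the saddle point is central.

How high is the top, and where does the step end? For the energies, what follows is electronic energy at ωB97M-V/def2-TZVP on geometries from B3LYP-D3(BJ)/def2-SVP in the gas phase wherever nothing else is named, with each barrier counted from the minimum at the reactant end of the path. The calculation gives a barrier in electronic energy above the minimum at the reactant end of the path at ωB97M-V/def2-TZVP//B3LYP-D3(BJ)/def2-SVP in the gas phase that comes to 16.7 kcal/mol. The ring opening ends with a 0.3 kcal/mol reaction energy in electronic energy between the minima at the two ends of the path at ωB97M-V/def2-TZVP//B3LYP-D3(BJ)/def2-SVP in the gas phase.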